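`C[N+:8](=[CH2:7])[N-:3]C(=O)C(F)(F)F.C/[CH:4]=[CH:2]/C>>C[N:8]1[CH2:7][C@H:4](C)[C@@H:2](C)[N:3]1C(=O)C(F)(F)F`

`C[N+:8](=[CH2:7])[N-:3]C(=O)C(F)(F)F.CS(=O)(=O)/[CH:4]=[CH:2]/C>>CS(=O)(=O)[C@@H:4]1[CH2:7][N:8](C)[N:3](C(=O)C(F)(F)F)[C@H:2]1C`

As drawn, from left to right, either reaction is a 1,3-dipolar cycloaddition of an azomethine imine to an alkene.

The one change between the two drawings is on C4: the methyl member has a methyl group there, and the methylsulfonyl member has a methylsulfonyl group, joined to C4 through its sulfur. The azomethine imine is the same molecule in both reactions. Its methylene carbon, C7, is double-bonded to N8, which carries a methyl group and the formal plus charge. N8 is joined to N3, which carries the formal minus charge and a trifluoroacetyl group. The alkene is drawn trans in both members, with C4 and C2 as its two carbons and a methyl group on C2. In each reaction two bonds form: C7-C4 joins the methylene end of the dipole to the alkene, and N3-C2 joins the nitrogen end. C7-N8 drops to a single bond, and C4-C2 drops to a single bond. No atom leaves either reaction. The varied group stands directly on a reacting atom, one that takes a new bond. Each product is a neutral five-membered ring, a pyrazolidine, with its two nitrogens side by side. Round the ring run N8, C7, C4, C2 and N3, and each atom keeps the group it carried in the starting materials.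

No lower barrier is named where the two lie within 1.0 kcal/mol; the kind of energy and the medium stay the same throughout: electronic energy, in the gas phase; the zero of both barriers is the separated molecules; each structure is the one optimised at B3LYP-D3(BJ)/def2-SVP, whatever the level of its energy.

At M06-2X/def2-TZVP the barrier is 12.0 kcal/mol for the methyl member and 8.8 kcal/mol for the methylsulfonyl member: the methylsulfonyl member has the lower barrier, by 3.2 kcal/mol.

The methyl member comes to a barrier of 11.0 kcal/mol at ωB97M-V/def2-TZVP, the methylsulfonyl member to one of 7.3 kcal/mol, a gap of 3.7 kcal/mol with the methylsulfonyl member as the lower.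

From M06-2X/def2-TZVP to ωB97M-V/def2-TZVP the methyl member's barrier moves by -1.0 kcal/mol and the methylsulfonyl member's by -1.5 kcal/mol: the gap (the methylsulfonyl member's barrier less the methyl member's) goes from -3.2 kcal/mol to -3.7 kcal/mol and so moves by 0.5 kcal/mol.

For the 242 pairs counted in this class, which 267 reactions make up, by size, the median move is 0.7 kcal/mol for a barrier and 0.2 kcal/mol for a gap, and eight gaps of ten move by 0.4 kcal/mol or less; the order that is called at M06-2X/def2-TZVP, in 189 pairs, stands at ωB97M-V/def2-TZVP in 182, is turned round in none and is too close to call in 7; this pair is among those counted.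

As for a further pair of this class, the gap at ωB97M-V/def2-TZVP is usually found within 0.4 kcal/mol of the gap at M06-2X/def2-TZVP; a barrier by itself moves by 0.7 kcal/mol in the median, at least twice as far as a gap (0.2 kcal/mol); none of these numbers says how accurate either level is.

Worked on this pair: a move of 0.5 kcal/mol, beyond the allowance of 0.4 kcal/mol; and the order stands: the lower barrier is the methylsulfonyl member's at M06-2X/def2-TZVP and at ωB97M-V/def2-TZVP.

How often such an estimate holds was counted on some computed cases of the class; for further cases it may hold less often.

Where a member can go endo or exo, its exo transition state is the one taken; the endo paths are not compared here.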